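`C1(CC1)c1c2[c:8]([cH:3]ccc2)[c:2](-[n:6]2[c:4]3c(cnc[cH:1]3)n[c:7]2[O:9]C(C)(C)C(O)=O)[cH:10]c1`

Begin at the carboxylic acid. Its carbon hangs on a quaternary carbon carrying two methyl groups, and that carbon reaches through ether oxygen O9 to a five-membered ring. This ring is fused to a pyridine ring, and its nitrogen N6 holds the naphthalene through C2, with a cyclopropyl ring opposite C2 on the same ring. The moving part is the N6-C2 bond. What happens here is a turn about the bond that joins two aromatic rings, through the plane. Around N6-C2, C7 bears an ether oxygen, C4 belongs to a fused ring, C8 belongs to a fused ring and C10 bears a hydrogen. The origin of both energies and geometries is OrbMol v2, a neural network potential.

The forecaster, given only the drawing and the motion, took H1 and H3 as the heart of the matter: each sat on a carbon beside a fusion carbon, they met head-on in the flat form, and that meeting looked like the main cost of the barrier. It reasoned that the five-membered ring splayed its outer bonds wider than a six-membered ring, giving back part of that cost, and that bending and out-of-plane buckling of both ring systems gave back more. O9 passing H10 seemed a milder contact, the oxygen being small and its alkyl group free to swing away from the naphthalene toward the ring nitrogen. The forecaster therefore pictured a strongly distorted but reachable transition region, below the value for two naphthalenes joined directly. It saw no conjugation worth keeping against this crowding, and it placed the resting geometry close to perpendicular, a little off because the flanks were unequal.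

Now the calculated path, first its geometry. At the saddle point C7 faces C10 and C4 faces C8. The twist of one ring against the other reads 21° in the transition state, against about 70° at the start and about 65° at the end. The dihedral angle C7-N6-C2-C8 is 163° in the transition structure.

How much does the passage cost? Barriers start from the starting form, as gas-phase electronic energy, save where noted. The calculation yields a climb of 29.1 kcal/mol in electronic energy to the saddle point and a barrier of 30.3 kcal/mol in free energy at 298 K, low modes treated after Grimme. One starting conformer stands behind the barrier.

Time to score the forecast. The guess for the barrier in electronic energy, 17.0 kcal/mol, turned out 12.1 kcal/mol too low. On the twist at the start the forecaster gave 82°, which is about 12° too wide.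

Back to the contacts the forecaster weighed. On the edge where C7 faces C10, the closest contact at the transition state is O9···H10 at 2.08 Å. Where C4 passes C8, the nearest approach is H1···H3 at 1.74 Å. N6-C2 measures 1.45 Å at the saddle, against 1.42 Å at the start and 1.42 Å at the end. At the saddle point the angle N6-C2-C10 comes to 118°; it is 119° at the start and 120° at the end. The potential imitates ωB97M-V/def2-TZVPD.

One last entry closes the energy notes. The end lies at 0.5 kcal/mol in electronic energy against the start, which counts as level. The free energy of the step at 298 K comes to 0.3 kcal/mol. The passage with C7 facing C8 was not computed.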